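`Brc1ccc([C:1]([CH2:9][O:7][CH:4]=[CH2:6])=[CH2:2])cc1`

The ring in which the bonds change has six atoms: C6, C4, O7, C9, C1 and C2, in that order. In the starting ether, `Brc1ccc([C:1]([CH2:9][O:7][CH:4]=[CH2:6])=[CH2:2])cc1`, these six atoms are an open chain, and C6 and C2 are its two ends. C6 is a terminal methylene carbon, and C4 next to it carries one hydrogen and the oxygen O7. On the other side of O7 stands C9, a methylene carbon bonded to C1. C1 has no hydrogen. It is the branching point of the molecule: it holds C9, the terminal methylene carbon C2, and a benzene ring. That benzene ring has a bromine on the carbon opposite the one bonded to C1. It is the one substituent on the chain, and it stands on C1, with C9 and C2 as the two neighbours.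

The step makes one carbon-carbon bond and breaks one carbon-oxygen bond. C6-C2 forms, joining the two ends of the chain, and O7-C9 breaks, opening the chain at the ether oxygen. C4-O7 rises to a double bond and C9-C1 rises to a double bond. C6-C4 drops to a single bond and C1-C2 drops to a single bond.

The product is `Brc1ccc([C:1](=[CH2:9])[CH2:2][CH2:6][CH:4]=[O:7])cc1`, an open-chain aldehyde. O7 ends up as the aldehyde oxygen on C4, which keeps its one hydrogen. C6 and C2 are now two methylene carbons in a row, linking C4 to C1. C9 is now the terminal methylene carbon on C1. The bromophenyl group is still on C1, and the bromine is still on the same ring carbon.

For this reaction's class there is a card, counted over 54 reactions that we computed ourselves; as drawn, each is a Claisen-type [3,3]-sigmatropic rearrangement of an allyl vinyl or allyl aryl ether, sulfide or amine, and each has a path that joins its two ends; all of them are computed here along the path that passes through a boat-shaped saddle point, and start from a 5-substituted allyl vinyl ether. Energies are electronic energies at ωB97M-V/def2-TZVP//B3LYP-D3(BJ)/def2-SVP in the gas phase; a barrier counts from the minimum at the reactant end of the path. On the card the middle eight tenths of the barriers run from 33.5 kcal/mol to 37.6 kcal/mol, around a median of 35.9 kcal/mol. The card's test on itself: each member is left out in turn and given the median of the others; the mean absolute error is 1.3 kcal/mol, and 83% of the estimates lie within two kcal/mol. Left out in its turn, this reaction is given 35.9 kcal/mol. Calculated, the barrier is 34.8 kcal/mol. That lies inside the span of the card's middle eight tenths. The estimate missed by 1.1 kcal/mol, too high; that is about as large as the card's mean error of 1.3 kcal/mol. At the saddle point, C6-C2: between 2.31 Å and 2.43 Å in eight of ten of the card's reactions, 2.38 Å by the card's estimate, 2.37 Å in the calculation; O7-C9: between 1.87 Å and 1.97 Å in eight of ten of the card's reactions, 1.94 Å by the card's estimate, 1.94 Å in the calculation. The saddle point is central, judged by how far the bond changes have come.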